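`CCC/[C:2](C)=[S+:1]/[O-:9].c1coc([C:5]#[CH:6])c1`

Read from the structures as drawn, the reacting carbon C2 of `CCC/[C:2](C)=[S+:1]/[O-:9]` bears two alkyl groups, a methyl and a propyl, and is joined by a double bond to S1. S1 in turn carries O9. The drawing gives S1 a formal positive charge and O9 a formal negative one, and the propyl group stands trans to O9 across the double bond. None of C2, S1 and O9 carries a hydrogen. The partner, `c1coc([C:5]#[CH:6])c1`, is a furan ring with an ethynyl group on the ring carbon next to the furan oxygen. C5 is the alkyne carbon attached to that ring, and C6 is the alkyne end, which carries one hydrogen. The furan ring therefore sits directly on one reacting atom, and the methyl and propyl groups sit on another.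

In this step the two molecules are joined at both ends of the chain C2, S1, O9: C2-C5 forms at the carbon end and O9-C6 forms at the oxygen end. C2-S1 drops to a single bond, and C5-C6 goes from the triple bond of the alkyne to a double bond.

The product, `CCC[C@@:2]1(C)[S:1][O:9][CH:6]=[C:5]1c1ccco1`, holds a new five-membered ring that runs C2, S1, O9, C6, C5 and back to C2. Its sulfur and oxygen are neighbours in the ring, and the formal charges of the reactant are gone. C2 is now a ring carbon with four different neighbours, namely the methyl group, the propyl group, S1 and C5, and the product is drawn with one configuration at that centre. C5 keeps the furan ring, now as a substituent on the ring double bond, and C6 keeps its hydrogen and is linked to O9. The furan ring itself is unchanged in the drawing. The structures fix the two ends of the step and leave the path between them open.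

A card of this reaction's class is counted over 33 reactions that we have computed ourselves, each with a path that joins its two ends; each is, as drawn, a 1,3-dipolar cycloaddition of a sulfine (a thiocarbonyl oxide) to an alkyne; all of them are computed here along the path that bonds the substituted carbon of the alkyne to the carbon end of the dipole, and vary in the group trans to the oxygen on the thiocarbonyl S-oxide's methyl-bearing carbon and in the group on the triple bond. The level is ωB97M-V/def2-TZVP//B3LYP-D3(BJ)/def2-SVP in the gas phase, the energies are electronic, and a barrier counts from the separated molecules. On the card the middle eight tenths of the barriers run from 17.0 kcal/mol to 23.7 kcal/mol, around a median of 19.5 kcal/mol. With each member left out in turn, the median of the others misses its barrier by 1.9 kcal/mol on the mean and comes within two kcal/mol for 64% of them. This reaction's own estimate, made without it, is 19.5 kcal/mol. The calculation gives a barrier of 23.6 kcal/mol. This barrier lies at the upper edge of the span in which eight of ten of the card's barriers lie. The estimate missed by 4.1 kcal/mol, too low; that is larger than the card's mean error of 1.9 kcal/mol. At the saddle point, C2-C5: between 2.32 Å and 2.54 Å in eight of ten of the card's reactions, 2.41 Å by the card's estimate, 2.42 Å in the calculation; O9-C6: between 1.90 Å and 2.04 Å in eight of ten of the card's reactions, 1.98 Å by the card's estimate, 1.95 Å in the calculation. The saddle point is early, judged by how far the bond changes have come.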